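`C[C:9](C)([NH:8][NH:3]N)[CH3:4]`

C4-H3, C9-C4 and N3-H3: those are the bonds you have to make and break in `C[C:9](C)([NH:8][NH:3]N)[CH3:4]>>C[C-:9](C)/[NH+:8]=[N:3]\N.[CH4:4]`. Sorted by what happens to the bonds, this step stands with steps that start from one molecule, from a public data set, recomputed alike, in which likewise a carbon-hydrogen bond forms, a carbon-carbon bond breaks, a hydrogen-nitrogen bond breaks and a nitrogen-nitrogen single bond becomes a double bond. The sorting looks at the changing bonds and at which of them share an atom, at nothing beyond in the molecule; the members hold up to 10 non-hydrogen atoms. What are you looking at? The reactant is one neutral molecule, `C[C:9](C)([CH3:4])[NH:8][NH:3]N`: a chain of three nitrogens with a quaternary carbon, C9, on one end. C9 carries three methyl groups, one of them C4, and its fourth bond goes to N8. N8 bears one hydrogen and links on to N3, the middle nitrogen of the chain. N3 bears H3 and a terminal amino group. Where do the two ends of the new bond start? H3 sits on N3, C4 sits on C9, and N8 lies between those two atoms. What becomes of C4? It takes H3 as C4-H3 forms, and it leaves as methane, `C`. And what remains of the other molecule? You get `C[C-:9](C)/[NH+:8]=[N:3]\N`, drawn with a double bond between N8 and N3. N8 has a formal positive charge, C9 now bears two methyl groups and a formal negative charge, and N3 has the amino group and no hydrogen. Geometries from B3LYP-D3(BJ)/def2-SVP; on them electronic energies in the gas phase, barriers from the minimum at the reactant end of the path. At B3LYP-D3(BJ)/def2-SVP this step's barrier is 62.9 kcal/mol, at ωB97M-V/def2-TZVP 71.0 kcal/mol: a move by +8.1 kcal/mol. The 57 steps of its class computed alike show +7.3 kcal/mol in the median for that change, eight of ten between +5.9 kcal/mol and +8.8 kcal/mol: this step lies inside that span. Take the barrier at B3LYP-D3(BJ)/def2-SVP of a next step computed alike and add the median of its class; the barrier at ωB97M-V/def2-TZVP should lie within 1.5 kcal/mol of that: it held in eight of ten or more of these steps. This step's own two misses: 8.1 kcal/mol with nothing added, 0.8 kcal/mol with the median added (70.2 kcal/mol against 71.0 kcal/mol); the second is within the allowance. This step is one of the 57 steps counted.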